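`C/[CH:6]=[CH:2]/[CH2:7][O:3]/[CH:5]=[CH:4]\C1CC1>>C[C@H:6]([CH:2]=[CH2:7])[C@H:4](C1CC1)[CH:5]=[O:3]`

`CC(=O)O/[CH:4]=[CH:5]\[O:3][CH2:7]/[CH:2]=[CH:6]/C>>CC(=O)O[C@@H:4]([C@H:6](C)[CH:2]=[CH2:7])[CH:5]=[O:3]`

The pair shown is made of two reactions of a single class: from left to right as drawn, a Claisen-type [3,3]-sigmatropic rearrangement of an allyl vinyl or allyl aryl ether, sulfide or amine each time.

One group differs between the two structures: C4 carries a cyclopropyl ring in the cyclopropyl member and an acetoxy group in the acetoxy member. The left-hand side of each reaction is a single open-chain ether. O3 is bonded to C5 and to C7; C5 is double-bonded to C4; C7 is a methylene carbon attached to C2; and C2 is double-bonded to C6, which bears a methyl group. The right-hand side of each is a single open-chain aldehyde. C5 is the aldehyde carbon, with O3 as its oxygen, and C7 is the terminal carbon of a vinyl group. The bond changes are the same in both members. The right-hand side has the new bond C4-C6, and O3-C7 is gone. C5-O3 rises to a double bond. C7-C2 rises to a double bond. C4-C5 drops to a single bond. C2-C6 drops to a single bond. The changed group sits directly on C4 on both sides, an atom whose bonds change. In the cyclopropyl member a ring carbon is attached to C4; in the acetoxy member the single-bonded oxygen of the ester is.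

A difference of 1.0 kcal/mol or less is too close to call; above that, the lower reaction energy is the more negative or less positive one; one definition serves both members: right-hand side less left-hand side, taken between the reactant and the product, each at its lowest located minimum; the four reaction energies are electronic energies, computed at B3LYP-D3(BJ)/def2-SVP; structures are not part of the comparison: reactants and products are the gas-phase ones in both media.

In the gas phase the reaction energy of the cyclopropyl member is -13.4 kcal/mol and that of the acetoxy member -17.6 kcal/mol; the two differ by 4.2 kcal/mol, with the acetoxy member the lower.

In a conductor-like polarizable continuum model of acetonitrile the cyclopropyl member shows a reaction energy of -14.2 kcal/mol, the acetoxy member one of -18.2 kcal/mol; the two differ by 4.0 kcal/mol, with the acetoxy member the lower.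

The difference, the acetoxy member's reaction energy less the cyclopropyl member's, is what a formal exchange would cost or give: the acetoxy member's reaction forwards together with the cyclopropyl member's backwards.

The step from the gas phase to the conductor-like model of acetonitrile changes the reaction energy of the cyclopropyl member by -0.8 kcal/mol and that of the acetoxy member by -0.6 kcal/mol; with its sign, the difference is -4.2 kcal/mol before and -4.0 kcal/mol after the change, 0.2 kcal/mol apart.

In this class, where 1,477 pairs of 1,515 reactions are counted, signs aside, the median is 1.1 kcal/mol for a reaction energy's shift and 0.5 kcal/mol for a difference's change, and 1.1 kcal/mol bounds the change in eight pairs out of ten; for the 1,083 pairs that can be ranked in the gas phase, the ranking in the conductor-like model of acetonitrile is the same in 952, reversed in none and too close to call in 131; that count includes this pair.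

If a further pair from the class is to be judged, the difference in the conductor-like model of acetonitrile can be put equal to the one in the gas phase, a rule that is off by 1.1 kcal/mol or less eight times out of ten; the ranking is kept in 952 of 1,083 ranked pairs; the 0.5 kcal/mol of a difference compares with 1.1 kcal/mol for a reaction energy on its own: at least double; what is measured is the change of medium, not the error of the continuum model.

Held against that rule, this pair's difference changes by 0.2 kcal/mol, within the rule's 1.1 kcal/mol; and the acetoxy member keeps the lower reaction energy from the gas phase to the conductor-like model of acetonitrile.

How often such an estimate holds was counted on some computed cases of the class; for further cases it may hold less often.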